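What can be read off the drawings before any energy is asked for? In `Fc1ccc([C:7]#[N+:4][O-:9])cc1` the carbon C7 carries the fluorophenyl ring and is joined through N4 to the formally negative O9. In `C/[CH:1]=[CH:6]/Cl` C1 bears a methyl group and C6 bears the chlorine. The product `C[C@@H:1]1[C:7](c2ccc(F)cc2)=[N:4][O:9][C@H:6]1Cl` closes a ring of five atoms: C7-C1 forms and O9-C6 forms.

How high a climb would one guess from that alone? The forecaster reasoned that an alkene substituted at both ends should be more demanding than a terminal one. It reasoned that the chlorine should make the alkene a weaker partner. The forecaster thought the aryl group should stabilise the dipole through conjugation, which would add to the barrier and temper the energy released. The forecaster argued that trading two pi bonds for two sigma bonds should still leave the reaction energy strongly negative.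

Which convention has to be fixed before a number means anything? Here what follows is electronic energy at ωB97M-V/def2-TZVP on geometries from B3LYP-D3(BJ)/def2-SVP in the gas phase wherever nothing else is named, with each barrier counted from the separated molecules. For this saddle point the calculation finds a 15.8 kcal/mol barrier in electronic energy above the separated molecules at ωB97M-V/def2-TZVP//B3LYP-D3(BJ)/def2-SVP in the gas phase. On that climb, the blind forecast of 15.0 kcal/mol for the barrier in electronic energy above the separated molecules at ωB97M-V/def2-TZVP//B3LYP-D3(BJ)/def2-SVP in the gas phase came out 0.8 kcal/mol too low, which counts as a hit. The product side enters as a reaction energy in electronic energy between the separate, relaxed molecules of the two sides at ωB97M-V/def2-TZVP//B3LYP-D3(BJ)/def2-SVP in the gas phase that comes to -52.5 kcal/mol. The blind forecast of -42.0 kcal/mol for the reaction energy in electronic energy between the separate, relaxed molecules of the two sides at ωB97M-V/def2-TZVP//B3LYP-D3(BJ)/def2-SVP in the gas phase came out 10.5 kcal/mol too high.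

From where else can the same saddle point be counted? The two partners form a complex, and from it the computed value is a 21.8 kcal/mol barrier in electronic energy above the complex of the two partners at ωB97M-V/def2-TZVP//B3LYP-D3(BJ)/def2-SVP in the gas phase. At the geometry's own level, counted from the complex of the two partners the barrier in electronic energy at B3LYP-D3(BJ)/def2-SVP in the gas phase is 8.6 kcal/mol higher than counted from the separated molecules. The depth of the complex is no sharp number here: in a double-zeta basis close partners borrow each other's basis functions, and that lowers both the complex and the transition state by a few kcal/mol against the separated molecules.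

What do other levels make of the same geometries? Side by side, with the saddle point and the minima on both sides kept as optimised at B3LYP-D3(BJ)/def2-SVP, the barrier in electronic energy above the separated molecules in the gas phase comes to 10.9 kcal/mol at B3LYP-D3(BJ)/def2-SVP, 13.3 kcal/mol at PBE0-D3(BJ)/def2-TZVP, 15.1 kcal/mol at ωB97X-D/def2-SVP and 15.8 kcal/mol at ωB97M-V/def2-TZVP. As for the individual steps, going from B3LYP-D3(BJ)/def2-SVP to PBE0-D3(BJ)/def2-TZVP//B3LYP-D3(BJ)/def2-SVP, in electronic energy in the gas phase, raises the barrier, counted from the separated molecules, by 2.5 kcal/mol, and going from B3LYP-D3(BJ)/def2-SVP to ωB97X-D/def2-SVP//B3LYP-D3(BJ)/def2-SVP, in electronic energy in the gas phase, raises the barrier, counted from the separated molecules, by 4.3 kcal/mol.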